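Take the drawing and read off what sits at the reacting atoms: `CC[N:4]=[N+:3]=[N-:9].C[C:8]#[C:1]C(F)F>>CC[n:4]1[n:3][n:9][c:1](C(F)F)[c:8]1C`. The step drawn here, read from left to right, is a 1,3-dipolar cycloaddition of an azide to an alkyne. What stands on the left? The azide `CC[N:4]=[N+:3]=[N-:9]`, ethyl azide, carries its ethyl group on N4, one end of the chain of three nitrogens; N3 in the middle bears the formal plus charge, and N9 at the other end bears the formal minus charge and no substituent. And the partner? The alkyne `C[C:8]#[C:1]C(F)F` has its triple bond between C8 and C1, with a methyl group on C8 and a difluoromethyl group on C1. Which ends meet? You can read that off the labels: N4-C8 forms, joining the ethyl-bearing nitrogen to the methyl-bearing carbon, and N9-C1 forms, joining the unsubstituted end nitrogen to the carbon with the difluoromethyl group. What is new in `CC[n:4]1[n:3][n:9][c:1](C(F)F)[c:8]1C`? A triazole ring of five atoms, closed by those two bonds, in which N4 now has three ring and substituent neighbours and N9 has two.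

Counted from the complex of the two partners: electronic energies, gas phase, geometries from B3LYP-D3(BJ)/def2-SVP throughout. From M06-2X/def2-TZVP to ωB97M-V/def2-TZVP this step's barrier goes from 25.8 kcal/mol to 23.4 kcal/mol: by -2.4 kcal/mol. The moves of 93 steps computed alike in its class have the median -2.4 kcal/mol; eight of ten are found in the span from -2.8 kcal/mol to -1.9 kcal/mol: this step lies inside that span. For a next step computed alike expect the barrier at ωB97M-V/def2-TZVP within 0.5 kcal/mol of its barrier at M06-2X/def2-TZVP plus the class's median: in the class itself that held for eight of ten or more of the steps. The bare distance between this step's two barriers is 2.4 kcal/mol; adding the median gives 23.4 kcal/mol and leaves 0.0 kcal/mol: within the allowance. This step is itself among the 93 steps counted.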